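Reaction to keep in mind: `[CH2:9]=[S+:3][O-:6].[CH:4]#[CH:7]>>[CH2:9]1[S:3][O:6][CH:7]=[CH:4]1`. In `[CH2:9]=[S+:3][O-:6]` the sulfur S3 stands in the middle, with a methylene end, C9, on one side and O6 on the other. S3 carries the positive formal charge and O6 the negative one. The partner `[CH:4]#[CH:7]` has only one hydrogen on each of C4 and C7, and no other group on either carbon. Two bonds form: C9-C4 and O6-C7. C9-S3 drops to a single bond, and C4-C7 drops to a double bond. The product `[CH:4]1=[CH:7][O:6][S:3][CH2:9]1` is a five-membered ring of C9, S3, O6, C7 and C4. At the saddle point the reacting atoms form a ring of five atoms.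

The saddle point and the minima on both sides were optimised at B3LYP-D3(BJ)/def2-SVP in gas phase. Every other level here is a single point on those structures. Open questions: how far does the barrier differ from level to level, and in which direction does each shift go? What does the reaction energy come to at each level?

Note on conventions: unless something else is named, an energy here is an electronic energy at B3LYP-D3(BJ)/def2-SVP in the gas phase, and a barrier is counted from the separated molecules.

Shifts come first, one level at a time. Starting with the small basis set, going from B3LYP-D3(BJ)/def2-SVP to M06-2X/6-31G(d)//B3LYP-D3(BJ)/def2-SVP, in electronic energy in the gas phase, raises the barrier, counted from the separated molecules, by 2.8 kcal/mol. Same name, other basis set: going from B3LYP-D3(BJ)/def2-SVP to M06-2X/def2-TZVP//B3LYP-D3(BJ)/def2-SVP, in electronic energy in the gas phase, raises the barrier, counted from the separated molecules, by 9.5 kcal/mol. On to the next level, going from B3LYP-D3(BJ)/def2-SVP to PBE0-D3(BJ)/def2-SVP//B3LYP-D3(BJ)/def2-SVP, in electronic energy in the gas phase, moves the barrier, counted from the separated molecules, by 0.9 kcal/mol, which counts as about the same. Then, going from B3LYP-D3(BJ)/def2-SVP to ωB97M-V/def2-TZVP//B3LYP-D3(BJ)/def2-SVP, in electronic energy in the gas phase, raises the barrier, counted from the separated molecules, by 9.8 kcal/mol. Finally, going from B3LYP-D3(BJ)/def2-SVP to ωB97X-D/6-311+G(d,p)//B3LYP-D3(BJ)/def2-SVP, in electronic energy in the gas phase, raises the barrier, counted from the separated molecules, by 6.6 kcal/mol.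

As for the height of the barrier itself, the barrier in electronic energy above the separated molecules in the gas phase, always with the saddle point and the minima on both sides as optimised at B3LYP-D3(BJ)/def2-SVP, comes to 11.9 kcal/mol at B3LYP-D3(BJ)/def2-SVP, 14.7 kcal/mol at M06-2X/6-31G(d), 21.4 kcal/mol at M06-2X/def2-TZVP, 11.0 kcal/mol at PBE0-D3(BJ)/def2-SVP, 21.7 kcal/mol at ωB97M-V/def2-TZVP and 18.5 kcal/mol at ωB97X-D/6-311+G(d,p).

Now the two ends of the step, `C=[S+][O-]` with `C#C` on one side and `C1=COSC1` on the other. The geometry's own level gives a reaction energy in electronic energy between the separate, relaxed molecules of the two sides at B3LYP-D3(BJ)/def2-SVP in the gas phase that comes to -67.2 kcal/mol. Next comes a reaction energy in electronic energy between the separate, relaxed molecules of the two sides at M06-2X/6-31G(d)//B3LYP-D3(BJ)/def2-SVP in the gas phase that comes to -71.5 kcal/mol. The calculation then has a reaction energy in electronic energy between the separate, relaxed molecules of the two sides at M06-2X/def2-TZVP//B3LYP-D3(BJ)/def2-SVP in the gas phase that comes to -54.2 kcal/mol. After that stands a reaction energy in electronic energy between the separate, relaxed molecules of the two sides at PBE0-D3(BJ)/def2-SVP//B3LYP-D3(BJ)/def2-SVP in the gas phase that comes to -74.8 kcal/mol. The next entry in my notes is a reaction energy in electronic energy between the separate, relaxed molecules of the two sides at ωB97M-V/def2-TZVP//B3LYP-D3(BJ)/def2-SVP in the gas phase that comes to -53.2 kcal/mol. The list closes with a reaction energy in electronic energy between the separate, relaxed molecules of the two sides at ωB97X-D/6-311+G(d,p)//B3LYP-D3(BJ)/def2-SVP in the gas phase that comes to -62.1 kcal/mol.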